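`C/[N:3]=[CH:5]\O.C[CH2:4][CH3:9]`

Which of the bonds H4-C5, H9-N3, C4-H4 and C9-H9 have to be made, and which broken, in `C/[N:3]=[CH:5]\O.C[CH2:4][CH3:9]>>C[CH:4]=[CH2:9].C[NH:3][CH2:5]O`? What changes in this step is this: a carbon-hydrogen bond forms, a hydrogen-nitrogen bond forms, two carbon-hydrogen bonds break, a carbon-carbon single bond becomes a double bond and a carbon-nitrogen double bond becomes a single bond; the class of this step holds steps that start from two molecules, taken from a public data set and computed anew, that share one pattern of such changes with it. In the steps of one class the same bonds change and the same ones share an atom; the members have at most 9 non-hydrogen atoms.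

Take the nitrogen partner. N3 bears a methyl group and is double-bonded to C5, and C5 bears a hydroxyl group and one hydrogen. The other partner is propane: C4 is its central carbon, bearing a methyl group and two hydrogens, one of them H4, and C9 is an end carbon with three hydrogens, one of them H9. Where does each named hydrogen go? H4 passes from C4 to C5: C4-H4 breaks and H4-C5 forms. H9 passes from C9 to N3: C9-H9 breaks and H9-N3 forms. And the two heavy-atom bonds? C4-C9 rises to a double bond, and C5-N3 drops to a single bond. At the saddle point the reacting atoms form a ring of six atoms: C5, H4, C4, C9, H9 and N3. What comes out? Propene, whose new double bond joins C4, now bearing one hydrogen and the methyl group, to C9, now bearing two hydrogens; and a second molecule in which N3 now bears the former H9 and C5 now bears two hydrogens, the former H4 among them.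

Barriers from the separated molecules, in electronic energy, in the gas phase, on geometries optimised at B3LYP-D3(BJ)/def2-SVP. At B3LYP-D3(BJ)/def2-SVP this step's barrier is 52.4 kcal/mol, at ωB97M-V/def2-TZVP 60.9 kcal/mol: a move by +8.5 kcal/mol. The 54 steps of its class computed alike show +9.5 kcal/mol in the median for that change, eight of ten between +8.4 kcal/mol and +11.5 kcal/mol: this step lies inside that span. A next step of this class computed alike: its barrier at B3LYP-D3(BJ)/def2-SVP plus the class's median, give or take 2.0 kcal/mol, is what to expect at ωB97M-V/def2-TZVP: it held in eight of ten or more of these steps. With nothing added this step's barriers at B3LYP-D3(BJ)/def2-SVP and at ωB97M-V/def2-TZVP lie 8.5 kcal/mol apart; with the median added the sum reads 61.9 kcal/mol and misses by 1.0 kcal/mol: within the allowance. This step belongs to the 54 steps counted.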